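In `C[c:7]1[n:4][cH:8][cH:1][n:6][n:2]1.C[Se][CH:11]=[CH2:9]>>C[Se][C@@H:11]1[C@H:1]2[CH:8]=[N:4][C@:7](C)([N:2]=[N:6]2)[CH2:9]1`, the bonds to be made are C7-C9 and C1-C11, and none has to be broken outright. As drawn, from left to right, this step is a Diels-Alder reaction of an azine with an alkene. The azine is a six-membered ring of three nitrogen atoms and three carbon atoms, read round as C7, N4, C8, C1, N6, N2. C7 bears a methyl group and stands between N2 and N4, C8 and C1 each bear one hydrogen, and N2 and N6 are neighbours. The alkene is methyl vinyl selenide: C11 bears the methylselenyl group and one hydrogen, and C9 is the methylene end. C7 and C1 stand opposite each other across the azine ring, with N4 and C8 on one side and N2 and N6 on the other. The new bond C7-C9 links the methyl-bearing ring carbon to the methylene end, and the new bond C1-C11 links the ring carbon bearing hydrogen to the selenium-bearing carbon of the alkene. All six bonds of the azine ring change order. C7-N2, N6-C1, C7-N4 and C8-C1 each drop to a single bond, and N2-N6 and N4-C8 each rise to a double bond. C9-C11 drops to a single bond. The product has a new bicyclic skeleton: C1 and C7 are its bridgeheads, linked by three two-atom bridges. C7 now bears the methyl group, N2, N4 and C9, and C1 bears its hydrogen, N6, C8 and C11. Geometries from B3LYP-D3(BJ)/def2-SVP; on them electronic energies in the gas phase, barriers from the separated molecules. At B3LYP-D3(BJ)/def2-SVP this step's barrier is 17.2 kcal/mol, at B3LYP-D3(BJ)/def2-TZVP 21.1 kcal/mol: a move by +3.9 kcal/mol. Among the 221 steps of its class computed alike the median move is +4.3 kcal/mol; between +3.6 kcal/mol and +5.5 kcal/mol lie eight of ten: this step lies inside that span. A next step of this class computed alike: its barrier at B3LYP-D3(BJ)/def2-SVP plus the class's median, give or take 1.2 kcal/mol, is what to expect at B3LYP-D3(BJ)/def2-TZVP: it held in eight of ten or more of these steps. This step's own sum, 21.5 kcal/mol, misses its barrier at B3LYP-D3(BJ)/def2-TZVP by 0.4 kcal/mol: within the allowance.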